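`Cl[C:6]#[N+:8][N-:1]c1ccccc1.c1csc([C:9]#[CH:4])c1`

Start with what you can read off the drawing. One partner is `Cl[C:6]#[N+:8][N-:1]c1ccccc1`: chlorine sits on C6, a phenyl ring sits on N1, and N8 stands between them. The other partner is an alkyne with hydrogen on C4. In one member it is `c1csc([C:9]#[CH:4])c1`, with a 2-thienyl ring on C9, and in the other it is `C[C:9]#[CH:4]`, with a methyl group on C9.

What happens to them? The 2-thienyl member runs as `Cl[C:6]#[N+:8][N-:1]c1ccccc1.c1csc([C:9]#[CH:4])c1>>Cl[c:6]1[n:8][n:1](-c2ccccc2)[c:9](-c2cccs2)[cH:4]1`. C6-C4 forms and N1-C9 forms, so a ring of five atoms closes. The methyl member forms the same two bonds. What you change, then, is the group on C9, an atom that gains a bond.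

What would you expect from the structures alone? The forecaster reasoned that conjugation with the triple bond would narrow the frontier gap of the 2-thienyl alkyne. It reasoned that the ring would also spread out the charge and radical character on C9. The forecaster expected methyl to offer only weak donation and no such conjugation. The forecaster concluded that the 2-thienyl member should have the lower barrier by a moderate margin.

The setting, unless another is named: electronic energy, ωB97M-V/def2-TZVP//B3LYP-D3(BJ)/def2-SVP, the gas phase, with a barrier measured from the separated molecules. The blind forecast that the 2-thienyl member would have the lower barrier holds: the barrier in electronic energy above the separated molecules at ωB97M-V/def2-TZVP//B3LYP-D3(BJ)/def2-SVP in the gas phase for the methyl member, 5.3 kcal/mol, is higher than that for the 2-thienyl member, 3.5 kcal/mol. As for the size of the gap, the blind forecast of 3.0 kcal/mol for the gap by which the 2-thienyl member would lie below the other, both barriers taken in electronic energy above the separated molecules at ωB97M-V/def2-TZVP//B3LYP-D3(BJ)/def2-SVP in the gas phase, came out 1.2 kcal/mol too large, which counts as a hit. What does swapping the methyl group for the 2-thienyl ring do to the barrier? The barrier in electronic energy above the separated molecules at ωB97M-V/def2-TZVP//B3LYP-D3(BJ)/def2-SVP in the gas phase of the 2-thienyl member lies 1.8 kcal/mol below that of the methyl member.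

Now look at each transition state. Bond orders are Wiberg bond orders in the IAO basis and charges are IAO charges, at B3LYP-D3(BJ)/def2-SVP. Where on the path does it stand? The transition state is early in both members. Take the two new bonds next, C6-C4 and N1-C9, along with their outer atoms. The two members are about the same in the share of its change in bond order that C6-C4 has made, the share of its change in bond order that N1-C9 has made, the charge on C6 and the charge on N1, all at the transition state.

Your attention can go to the alkyne carbons. The changed group sits on C9. What charge does that atom carry? The charge on C9 at the transition state of the 2-thienyl member, -0.03 e, is more negative than that at the transition state of the methyl member, 0.00 e. And what about its neighbour C4, the carbon that bears hydrogen? The charge on C4 at the transition state of the 2-thienyl member, -0.20 e, is more positive than that at the transition state of the methyl member, -0.24 e.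

Where does the step end? You arrive at `Clc1cc(-c2cccs2)n(-c2ccccc2)n1` in one member and `Cc1cc(Cl)nn1-c1ccccc1` in the other, and the reaction energy in electronic energy between the separate, relaxed molecules of the two sides at ωB97M-V/def2-TZVP//B3LYP-D3(BJ)/def2-SVP in the gas phase for the methyl member, -115.6 kcal/mol, and that for the 2-thienyl member, -116.0 kcal/mol, are about the same. Finally, here are the two barriers once again: the barrier in electronic energy above the separated molecules at B3LYP-D3(BJ)/def2-SVP in the gas phase for the 2-thienyl member, -2.3 kcal/mol, is lower than that for the methyl member, 1.2 kcal/mol.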